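Let us put one member on the board and read the drawing before anything else: `Br[c:1]1o[cH:6][cH:2][cH:8]1.C=CC(=O)[CH:4]=[CH2:3]>>C=CC(=O)[C@@H:4]1[C@H:6]2O[C@:1](Br)([CH:8]=[CH:2]2)[CH2:3]1`. On the left stands the diene `Br[c:1]1o[cH:6][cH:2][cH:8]1`, a five-membered ring in which the ring oxygen is joined to both C1 and C6. C1 carries the bromine and C6 carries a hydrogen. The two ends of the diene are therefore different as drawn. Its partner is `C=CC(=O)[CH:4]=[CH2:3]`, a carbonyl carbon with a vinyl arm on each side. One arm reacts: C3 is its terminal methylene carbon, and C4 is the carbon joined to the carbonyl group.

Now the bonds. C1-C3 is a new bond, and C6-C4 is a new bond. At the transition state the reacting atoms form a ring of six atoms. Comparing the two sides of the drawing, we see that C8-C2 rises to a double bond, C1-C8 drops to a single bond, C2-C6 drops to a single bond, and C3-C4 drops to a single bond. In the product `C=CC(=O)[C@H:4]1[CH2:3][C@@:1]2(Br)[CH:8]=[CH:2][C@@H:6]1O2` the ring oxygen bridges C1 and C6, and the second vinyl arm is still there on its carbonyl carbon.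

What changes along the series? From member to member the group on C1 changes, and the rest stays as drawn. The other three dienes are `Cl[c:1]1[cH:8][cH:2][cH:6]o1`, `CO[c:1]1[cH:8][cH:2][cH:6]o1` and `CS[c:1]1[cH:8][cH:2][cH:6]o1`, and the same atom labels serve all four. The varying group therefore sits directly on a reacting atom, the one that takes the bond to C3, and right beside the ring oxygen. We can sort the members into two pairs as drawn. The bromo and chloro members have a halogen on C1. The methoxy and methylthio members have an oxygen or a sulfur on C1, and that atom carries a methyl group.

So we have several open questions on the board. How high is each barrier? Does the reaction energy change from member to member along with it? How far has each new bond come at the saddle point, and what charge do the reacting atoms carry there?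

A word on the energies we are about to write: unless the sentence names something else, read every energy as electronic energy at ωB97M-V/def2-TZVP on geometries from B3LYP-D3(BJ)/def2-SVP in the gas phase and every barrier as measured from the separated molecules.

We take the barriers two at a time. The barrier in electronic energy above the separated molecules at ωB97M-V/def2-TZVP//B3LYP-D3(BJ)/def2-SVP in the gas phase for the bromo member, 15.5 kcal/mol, and that for the methoxy member, 15.9 kcal/mol, are about the same. The remaining two make the next pair: the barrier in electronic energy above the separated molecules at ωB97M-V/def2-TZVP//B3LYP-D3(BJ)/def2-SVP in the gas phase for the methylthio member, 16.8 kcal/mol, is higher than that for the chloro member, 15.5 kcal/mol. The series covers a range of 1.3 kcal/mol between the lowest and the highest value of the barrier in electronic energy above the separated molecules at ωB97M-V/def2-TZVP//B3LYP-D3(BJ)/def2-SVP in the gas phase in the series.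

Now the reaction energies. What happens to this quantity as the group on C1 changes? The calculation lines the four up in rising order of the reaction energy in electronic energy between the separate, relaxed molecules of the two sides at ωB97M-V/def2-TZVP//B3LYP-D3(BJ)/def2-SVP in the gas phase: the methoxy member, -18.0 kcal/mol, and the bromo member, -17.7 kcal/mol, and the chloro member, -17.7 kcal/mol, about the same; the methylthio member, -15.4 kcal/mol.

We turn next to the saddle point itself. Charges and bond progress come with a convention of their own: by bond order is meant the Wiberg bond order in the IAO basis, by charge the IAO charge, at B3LYP-D3(BJ)/def2-SVP. Where on the path does the saddle point stand? The transition state is central in all four members.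

We start at the atom that bears the varying group. How long is C1-C3 in each member? The optimised structures arrange themselves in rising order of the length of C1-C3 at the transition state: the bromo member, 1.91 Å, and the methylthio member, 1.91 Å, and the chloro member, 1.92 Å, about the same; the methoxy member, 1.96 Å. And what about the other new bond? The halogen pair has C6-C4 at 2.50 Å at the transition state of the bromo member and C6-C4 at 2.47 Å at the transition state of the chloro member. The pair with oxygen or sulfur on C1 has C6-C4 at 2.44 Å at the transition state of the methylthio member and C6-C4 at 2.36 Å at the transition state of the methoxy member.

Which of the two new bonds has come further in each member? At the transition state of the bromo member, C1-C3 is further along than C6-C4, and at the transition state of the chloro member, C1-C3 is further along than C6-C4. C1-C3 is further along than C6-C4 at the transition state of the methylthio member, and at the transition state of the methoxy member, C6-C4 is less advanced than C1-C3.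

Charge is the remaining question. The varying group sits on C1, and C3 is the atom bonding to it. What does C1 carry at the saddle point? In the calculation, in rising order of the charge on C1 at the transition state: the methylthio member, 0.08 e; the bromo member, 0.13 e; the chloro member, 0.17 e; the methoxy member, 0.38 e. And what does C3 carry, across the new bond? For this atom, in rising order of the charge on C3 at the transition state: the methoxy member, -0.27 e; the bromo member, -0.24 e, and the chloro member, -0.24 e, and the methylthio member, -0.24 e, about the same. The other new bond has C6 and C4 at its ends, and we write one member from each pair. The bromo structure has a charge of 0.07 e on C6 at the transition state of the bromo member and a charge of -0.23 e on C4. The methoxy structure has a charge of 0.05 e on C6 at the transition state of the methoxy member and a charge of -0.22 e on C4.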